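On the left of `C[Si](C)(C)[C:4]1=[CH:1][C@H:9]2[O:6][C:7](=O)[C@@H:11]1[C:3](C(F)F)=[CH:8]2>>C[Si](C)(C)[c:4]1[cH:1][cH:9][cH:8][c:3](C(F)F)[cH:11]1.O=[C:7]=[O:6]`, C4 carries the trimethylsilyl group and C3 the difluoromethyl group, and both atoms are bonded to the bridgehead C11. The other bridgehead, C9, carries a hydrogen and is bonded to C1 and C8. The bridge between C9 and C11 consists of O6 and the carbonyl carbon C7. The remaining six atoms make up a carbon ring. In this ring, C4 is joined to C1 by a double bond, and C3 is joined to C8 by another. Two bonds break, C11-C7 and C9-O6. O6, C7 and the carbonyl oxygen leave as carbon dioxide, and the six-membered ring becomes a benzene ring.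

The step drawn here, read from left to right, is a retro-Diels-Alder loss of carbon dioxide from the bicyclic adduct of a 2-pyrone and an alkyne.

The forecaster reasoned that trading the bicyclic lactone for a benzene ring and carbon dioxide would release energy. It thought that both bonds would be partly broken at the transition state. It reasoned that the developing benzene ring would lower that transition state. It judged that the silyl group and the difluoromethyl group would pull in opposite directions and that their net effect on the barrier would be small.

From here on, barriers are counted from the reactant at its lowest located minimum; unless something else is named they are given in electronic energy, in the gas phase, at ωB97M-V/def2-TZVP//B3LYP-D3(BJ)/def2-SVP. The calculation gives a 20.1 kcal/mol barrier in electronic energy above the reactant at its lowest located minimum at ωB97M-V/def2-TZVP//B3LYP-D3(BJ)/def2-SVP in the gas phase. On the height of the climb, the blind forecast of 27.0 kcal/mol for the barrier in electronic energy above the reactant at its lowest located minimum at ωB97M-V/def2-TZVP//B3LYP-D3(BJ)/def2-SVP in the gas phase came out 6.9 kcal/mol too high.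

The same saddle point can be quoted in other kinds of energy. The first correction yields an 18.4 kcal/mol barrier in electronic energy with zero-point energy above the reactant at its lowest located minimum at ωB97M-V/def2-TZVP//B3LYP-D3(BJ)/def2-SVP in the gas phase. Next in line comes an 18.4 kcal/mol barrier in enthalpy above the reactant at its lowest located minimum at ωB97M-V/def2-TZVP//B3LYP-D3(BJ)/def2-SVP in the gas phase. The harmonic treatment then gives an 18.5 kcal/mol barrier in free energy (harmonic, 1 atm) above the reactant at its lowest located minimum at ωB97M-V/def2-TZVP//B3LYP-D3(BJ)/def2-SVP in the gas phase. The treatment of the low modes gives an 18.4 kcal/mol barrier in free energy (low modes after Grimme, 1 atm) above the reactant at its lowest located minimum at ωB97M-V/def2-TZVP//B3LYP-D3(BJ)/def2-SVP in the gas phase.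

The standard state of a free energy for a dissolved species is a fixed molar concentration in place of a fixed pressure. On that footing the harmonic treatment gives an 18.5 kcal/mol barrier in free energy (harmonic, 1 M) above the reactant at its lowest located minimum at ωB97M-V/def2-TZVP//B3LYP-D3(BJ)/def2-SVP in the gas phase. The low-mode treatment gives an 18.4 kcal/mol barrier in free energy (low modes after Grimme, 1 M) above the reactant at its lowest located minimum at ωB97M-V/def2-TZVP//B3LYP-D3(BJ)/def2-SVP in the gas phase.

The level of theory is the next thing to vary, on unchanged geometries: the barrier in electronic energy above the reactant at its lowest located minimum in the gas phase, always with the saddle point and the minima on both sides as optimised at B3LYP-D3(BJ)/def2-SVP, comes to 15.2 kcal/mol at B3LYP-D3(BJ)/def2-SVP, 18.9 kcal/mol at PBE0-D3(BJ)/def2-SVP, 18.4 kcal/mol at ωB97X-D/6-311+G(d,p), 18.9 kcal/mol at ωB97X-D/def2-TZVP and 20.1 kcal/mol at ωB97M-V/def2-TZVP. Set against the level of the geometries, in electronic energy in the gas phase, the change from B3LYP-D3(BJ)/def2-SVP to PBE0-D3(BJ)/def2-SVP//B3LYP-D3(BJ)/def2-SVP raises the barrier, counted from the reactant at its lowest located minimum, by 3.7 kcal/mol. Likewise, in electronic energy in the gas phase, the change from B3LYP-D3(BJ)/def2-SVP to ωB97X-D/6-311+G(d,p)//B3LYP-D3(BJ)/def2-SVP raises the barrier, counted from the reactant at its lowest located minimum, by 3.2 kcal/mol. The third comparison runs the same way: in electronic energy in the gas phase, the change from B3LYP-D3(BJ)/def2-SVP to ωB97X-D/def2-TZVP//B3LYP-D3(BJ)/def2-SVP raises the barrier, counted from the reactant at its lowest located minimum, by 3.7 kcal/mol.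

What remains is where the step leads. The step has a reaction energy of -43.8 kcal/mol in electronic energy between the minima at the two ends of the path at ωB97M-V/def2-TZVP//B3LYP-D3(BJ)/def2-SVP in the gas phase. The geometry optimisation gives a reaction energy of -49.4 kcal/mol in electronic energy between the minima at the two ends of the path at B3LYP-D3(BJ)/def2-SVP in the gas phase. The separated products show a reaction energy of -39.8 kcal/mol in electronic energy between the separate, relaxed molecules of the two sides at ωB97M-V/def2-TZVP//B3LYP-D3(BJ)/def2-SVP in the gas phase. The blind forecast of -42.0 kcal/mol for the reaction energy in electronic energy between the separate, relaxed molecules of the two sides at ωB97M-V/def2-TZVP//B3LYP-D3(BJ)/def2-SVP in the gas phase came out 2.2 kcal/mol too low.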